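Four bonds have to change in `COc1cc[nH:9]c(=[S:8])c1.[OH2:1]>>COc1cc[n:9]c([SH:8])c1.[OH2:1]`: H9-N9 breaks, O1-H1 breaks, H9-O1 forms and S8-H1 forms. As drawn, from left to right, this step is a tautomerisation by a 1,3-proton shift over one relay molecule.

The ring has six atoms and carries a methoxy group, which stays where it is on both sides of the arrow. On the left, N9 holds H9, and the ring carbon beside it holds S8 by a double bond. On the right, S8 carries the former H1 and N9 carries no hydrogen. The water molecule is the relay: its oxygen O1 takes up H9 and hands H1 over to S8, so water stands on both sides of the arrow, with the former H9 in the place of H1. To a synthetic chemist, the whole change is one hydrogen off the ring nitrogen and one hydrogen onto sulfur, with water carrying the traffic.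

The practical question is plain: how high is the saddle point for this shift? But a figure of what kind, counted from where, and from which method? And how far does that figure move when the same structures go to another method or another surrounding medium?

First the ground rules: the level is ωB97M-V/def2-TZVP//B3LYP-D3(BJ)/ma-def2-SVP (with p functions on hydrogen) in a conductor-like polarizable continuum model of water and the energies are given in electronic energy, unless something else is named; a barrier is counted from the separated molecules; the geometries were optimised in that medium too. For this shift the calculation finds a 14.6 kcal/mol barrier in electronic energy above the separated molecules at ωB97M-V/def2-TZVP//B3LYP-D3(BJ)/ma-def2-SVP (with p functions on hydrogen) in a conductor-like polarizable continuum model of water.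

Next comes the choice of method. The barrier in electronic energy above the separated molecules in a conductor-like polarizable continuum model of water, always with the saddle point and the minima on both sides as optimised at B3LYP-D3(BJ)/ma-def2-SVP (with p functions on hydrogen), comes to 13.2 kcal/mol at B3LYP-D3(BJ)/ma-def2-SVP (with p functions on hydrogen), 14.3 kcal/mol at M06-2X/def2-TZVP, 11.2 kcal/mol at PBE0-D3(BJ)/def2-TZVP and 14.6 kcal/mol at ωB97M-V/def2-TZVP.

Last comes the surrounding medium, with three settings to go through. For the first, going from the gas phase to a conductor-like polarizable continuum model of dichloromethane at B3LYP-D3(BJ)/ma-def2-SVP (with p functions on hydrogen), both on the geometries optimised in a conductor-like polarizable continuum model of water, in electronic energy, raises the barrier, counted from the separated molecules, by 9.6 kcal/mol. For the second, going from the gas phase to a conductor-like polarizable continuum model of acetonitrile at B3LYP-D3(BJ)/ma-def2-SVP (with p functions on hydrogen), both on the geometries optimised in a conductor-like polarizable continuum model of water, in electronic energy, raises the barrier, counted from the separated molecules, by 10.8 kcal/mol. And for the third, going from the gas phase to a conductor-like polarizable continuum model of water at B3LYP-D3(BJ)/ma-def2-SVP (with p functions on hydrogen), both on the geometries optimised in a conductor-like polarizable continuum model of water, in electronic energy, raises the barrier, counted from the separated molecules, by 11.0 kcal/mol.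

Where does the step lead, once S8 holds the former H1? The step ends with a 9.5 kcal/mol reaction energy in electronic energy between the minima at the two ends of the path at ωB97M-V/def2-TZVP//B3LYP-D3(BJ)/ma-def2-SVP (with p functions on hydrogen) in a conductor-like polarizable continuum model of water. The same path carries an 11.1 kcal/mol reaction energy in electronic energy between the minima at the two ends of the path at B3LYP-D3(BJ)/ma-def2-SVP (with p functions on hydrogen) in a conductor-like polarizable continuum model of water.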